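The forecaster thought first of a four-centre exchange, and it reasoned that a ring that small should make the step expensive. The structures, for my own reference: the reactants are `N[C:2](O)=[O:8]` and `C=[CH:3][NH2:6]`, the product is `C=[CH:3][O:8][C:2](N)(O)[NH2:6]`. Read off the drawings, C2-N6 forms, O8-C3 forms, N6-C3 breaks, and C2-O8 drops to a single bond. The four reacting atoms C2, O8, C3 and N6 make up a ring of four at the transition state.

How the guesses were reached. The forecaster reasoned that nitrogen adding to the carbonyl carbon should be the easier event, so it expected that forming bond to be the tighter of the two at the saddle point. The forecaster judged that substitution at a vinylic carbon by a weak oxygen nucleophile would be the hard part, and it expected this part to carry the cost of the barrier. The forecaster argued that giving up the carbonyl double bond should make the step cost energy, and it expected the forming bonds to be fairly short as a result. The forecaster held that both new bonds would be developed while the old carbon-nitrogen bond would still be partly intact, and it concluded that the transition state should be central.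

Now the calculation, geometry first. The saddle point shows lengths of 1.52 Å for C2-N6 and 1.72 Å for O8-C3 and 1.72 Å for N6-C3 at the transition state. A note on terms before anything on bond orders: by bond order is meant the Wiberg bond order in the IAO basis, by charge the IAO charge, at B3LYP-D3(BJ)/def2-SVP on the data set's geometries. For the two forming bonds the calculation gives a C2-N6 bond order of 0.84 at the transition state and an O8-C3 bond order of 0.56. The breaking bond keeps an N6-C3 bond order of 0.63, and the former carbonyl bond stands at a C2-O8 bond order of 1.09. On how far each has come: C2-N6 has made 82% of its change in bond order, and O8-C3 has made 54% of its change in bond order. For the breaking bond, N6-C3 has made 47% of its change in bond order. Averaged, the three forming and breaking bonds have made 61% of their change in bond order on average. The calculation also gives a synchronicity of 0.82 at the transition state.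

Energies next, and the convention for them: what follows is electronic energy at B3LYP-D3/TZVP in the gas phase wherever nothing else is named, with each barrier counted from the separate reactants, each as the data set optimised it on its own. The energies are the RGD1 data set's own, at B3LYP-D3/TZVP; the set assigned the saddle point to this reaction with a trained classifier and reports no path followed from it at a DFT level; bond orders and charges are ours, at B3LYP-D3(BJ)/def2-SVP on the data set's geometries. The calculation gives a 68.8 kcal/mol barrier in electronic energy at B3LYP-D3/TZVP in the gas phase (above the separate reactants, each as the data set optimised it on its own). Between the two sides it gives a reaction energy of 12.1 kcal/mol in electronic energy at B3LYP-D3/TZVP in the gas phase (between the molecules of the two sides, each as the data set optimised it on its own). For the back reaction it gives a reverse barrier of 56.7 kcal/mol in electronic energy at B3LYP-D3/TZVP in the gas phase (above the product as the data set optimised it on its own).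

Verdicts, item by item. On the height: the blind forecast of 55.0 kcal/mol for the barrier in electronic energy at B3LYP-D3/TZVP in the gas phase (above the separate reactants, each as the data set optimised it on its own) came out 13.8 kcal/mol too low. On the nitrogen-side forming bond: the blind forecast of 1.65 Å for C2-N6 at the transition state came out 0.13 Å too long, which counts as a hit. On the oxygen-side forming bond: the forecast of 1.85 Å for O8-C3 came out 0.13 Å too long, which counts as a hit. On where the saddle point sits: the blind forecast that the transition state would be central does not hold: this is a late transition state.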